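`[CH:5]#[N+:3][S-:7].c1csc([CH:2]=[O:6])c1`

Notes to self, read the groups off the drawing. The carbonyl carbon C2 carries a thiophene ring and one hydrogen, while C5 on the other molecule carries one hydrogen and nothing else: `[CH:5]#[N+:3][S-:7].c1csc([CH:2]=[O:6])c1>>c1csc([C@H:2]2[CH:5]=[N:3][S:7][O:6]2)c1`. As drawn, from left to right, this step is a 1,3-dipolar cycloaddition of a nitrile sulfide to a carbonyl group. This way round is computed here as a rival to the other one; whether partners of these two kinds take it in an experiment is not said here. Partner A is `[CH:5]#[N+:3][S-:7]`, which bears N3, C5 and S7, and partner B is `[O:6]=[CH:2]c1cccs1`, which bears C2 and O6.

In partner A, N3 sits between C5 and S7, drawn with a formal plus charge, and S7 is drawn with a formal minus charge. Two bonds form, C5-C2 and S7-O6. The product carries a five-membered ring with sulfur, nitrogen, oxygen and two carbons. C2-O6 drops to a single bond, and C5-N3 is drawn triple on the left and double on the right. Open points: how long are the new contacts at the saddle point, how far has each come, and which way does charge travel? And what does it cost to bend each partner into shape?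

Geometry comes next. The optimised saddle point has lengths of 1.94 Å for C5-C2 and 2.44 Å for S7-O6 at the transition state. The finished ring has C5-C2 at 1.53 Å at the product end of the path and S7-O6 at 1.73 Å.

For how far each bond has come, a convention is needed: bond orders are Wiberg bond orders in the IAO basis and charges are IAO charges, at B3LYP-D3(BJ)/def2-SVP. The bond order of S7-O6 at the transition state, 0.28, is smaller than that of C5-C2, 0.46. On the progress scale, C5-C2 stands at 48% of its change in bond order at the transition state, and S7-O6 stands at 34% of its change in bond order. The two forming bonds have made 41% of their change in bond order on average, with a synchronicity of 0.83 at the transition state. The old multiple bonds stand at a bond order of 2.06 for C5-N3 at the transition state and a bond order of 1.48 for C2-O6. This is a central transition state, and along the path the bonds change in one stage.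

Which partner gives charge? Partner A has given up 0.21 e of charge at the transition state, and partner B has taken up 0.21 e of charge at the transition state. At the sulfur end the path starts with -0.09 e on S7 at the reactant end of the path and reaches 0.25 e on S7 at the transition state. At the carbonyl carbon it starts with 0.24 e on C2 at the reactant end of the path and reaches 0.14 e on C2 at the transition state.

Now the energies. Barriers are counted from the complex of the two partners; unless something else is named they are given in electronic energy, in the gas phase, at ωB97M-V/def2-TZVP//B3LYP-D3(BJ)/def2-SVP. How high is the climb? The calculation finds a 21.8 kcal/mol barrier in electronic energy above the complex of the two partners at ωB97M-V/def2-TZVP//B3LYP-D3(BJ)/def2-SVP in the gas phase.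

Next, the price of bending each partner. The electronic distortion energy of partner B at B3LYP-D3(BJ)/def2-SVP in the gas phase, 11.1 kcal/mol, is smaller than that of partner A, 22.0 kcal/mol. Splitting a climb into its parts, the 22.0 kcal/mol of electronic energy to distort partner A, the 11.1 kcal/mol of electronic energy to distort partner B and the electronic interaction energy of -18.3 kcal/mol between them add up to the barrier of 14.8 kcal/mol in electronic energy above the separated molecules at B3LYP-D3(BJ)/def2-SVP in the gas phase.

Where does the step end? The path closes with a reaction energy in electronic energy between the minima at the two ends of the path at ωB97M-V/def2-TZVP//B3LYP-D3(BJ)/def2-SVP in the gas phase that comes to -19.6 kcal/mol.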